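A student asks: "When this four-membered ring opens, which bonds change, and how high is the barrier?"

Let us begin with the drawing, the reactant on the left and the product on the right, before any bond has started to change: `C[Si](C)(C)C[C@:6]1(C)[CH:3]=[CH:1][O:4]1>>C[Si](C)(C)C/[C:6](C)=[CH:3]/[CH:1]=[O:4]`. As drawn, from left to right, this step is a four-electron ring opening of a 2H-oxete.

Take the left side slowly. The reactant has a four-membered ring. Going round it, we meet C6, C3, C1 and O4, and then we are back at C6. C1 and C3 are joined by a double bond, and each of them carries one hydrogen. O4 links C1 to C6. C6 is the ring carbon with no hydrogen: it carries a methyl group and a methylene group, and that methylene group bears a trimethylsilyl group.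

Now compare this with the right side, where the ring is gone and the same atoms stand in an open chain, with O4 at its end. Four bonds differ between the two drawings. O4-C6 breaks. O4-C1 rises to a double bond. C3-C6 rises to a double bond. C1-C3 drops to a single bond. No pair of atoms that stood apart in the reactant becomes bonded in the product.

That is as much as the drawing can tell us, and it leaves several questions open. How far has O4-C6 stretched at a given point on the path? Where does the transition state lie? How high is it? And where does the product end stand relative to the reactant end?

To answer them, we need to agree on our terms. Unless something else is named, an energy here is an electronic energy at B3LYP-D3(BJ)/def2-SVP in the gas phase, and a barrier is counted from the minimum at the reactant end of the path. By bond order is meant the Wiberg bond order in the IAO basis, by charge the IAO charge.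

The bond to watch is O4-C6, the ring bond that breaks. Here is a point on the climb: at 22% of the stretch of the path in which the bonds change the electronic energy at B3LYP-D3(BJ)/def2-SVP in the gas phase is 8.6 kcal/mol above the minimum at the reactant end of the path, with O4-C6 at 1.76 Å (bond order 0.71).

Let us go on to the top of the path and ask where it lies. The transition state comes at 61% of the stretch of the path in which the bonds change, and judged by how far the bond changes have come, the transition state is central.

How high is that top? The calculation gives the opening a barrier in electronic energy above the minimum at the reactant end of the path at B3LYP-D3(BJ)/def2-SVP in the gas phase that comes to 14.8 kcal/mol, and a barrier in electronic energy above the minimum at the reactant end of the path at ωB97M-V/def2-TZVP//B3LYP-D3(BJ)/def2-SVP in the gas phase that comes to 18.2 kcal/mol.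

Does the path pause anywhere on the way? The path runs in one stage.

Beyond the transition state, look again at O4-C6, the same bond as before. At 74% of the stretch of the path in which the bonds change the electronic energy at B3LYP-D3(BJ)/def2-SVP in the gas phase is 13.7 kcal/mol above the minimum at the reactant end of the path, with O4-C6 at 2.16 Å (bond order 0.28). At 74% of that stretch the path is not yet at its end: the energy there lies 43.4 kcal/mol above the minimum at the product end of the path. The opening has a reaction energy in electronic energy between the minima at the two ends of the path at B3LYP-D3(BJ)/def2-SVP in the gas phase that comes to -29.7 kcal/mol.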